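As drawn, the reaction is `CC(=O)[N-:8][N+:7](C)=[CH2:6].C[C:2]#[CH:4]>>CC(=O)[N:8]1[N:7](C)[CH2:6][CH:4]=[C:2]1C`. The step drawn here, read from left to right, is a 1,3-dipolar cycloaddition of an azomethine imine to an alkyne. The azomethine imine `[CH2:6]=[N+:7](C)[N-:8]C(C)=O` carries its formal charges on two neighbouring nitrogen atoms. N8, formally negative, bears an acetyl group, whose carbonyl carbon is bonded directly to N8. N7, formally positive, bears a methyl group and is doubly bonded to C6. C6 is a methylene end with two hydrogens and no further substituent. The atoms N8, N7 and C6 thus make an open chain of three, with the acetyl group at one terminus and bare hydrogens at the other. The alkyne `[CH:4]#[C:2]C` has three carbon atoms. Its triple bond joins C4, which bears one hydrogen, to C2, which bears a methyl group. Each of the two molecules therefore offers two ends that differ in what they carry, and the drawn product tells which end meets which.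

Two bonds form between the molecules. C6-C4 forms between the methylene end and the hydrogen-bearing alkyne carbon. N8-C2 forms between the acetyl-bearing nitrogen and the methyl-bearing alkyne carbon. In the same step C6-N7 drops to a single bond, and C4-C2 drops from a triple to a double bond. Neither molecule loses an atom, and the product holds every atom of both.

The product `CC(=O)[N:8]1[C:2](C)=[CH:4][CH2:6][N:7]1C` has a new five-membered ring of N8, N7, C6, C4 and C2, and it carries no formal charges. In that ring N8 bears the acetyl group, N7 its methyl group, C6 two hydrogens, C4 one hydrogen and C2 the methyl group of the alkyne.

B3LYP-D3(BJ)/def2-SVP for energies, geometries and harmonic frequencies alike, ideal gases at 298.15 K and 1 atm each; in this class two molecules meet at the saddle point, and barriers count from the separated molecules. A Gibbs free energy of activation adds to the electronic barrier the changes in zero-point energy, thermal enthalpy and, times minus the temperature, entropy. A correction of +12.9 kcal/mol leads from 8.8 kcal/mol in electronic energy to 21.7 kcal/mol in free energy. Two molecules become one unit at the saddle point, so free motion turns into vibration: the entropy term alone comes to +12.4 kcal/mol. Over 54 counted reactions of the class: a median of +13.2 kcal/mol, +11.7 kcal/mol to +15.0 kcal/mol for four in five; here it lies inside that range. For a further reaction of the class: its electronic barrier plus 13.2 kcal/mol, margin 1.8 kcal/mol: enough in at least four of five counted reactions. 8.8 kcal/mol plus 13.2 kcal/mol makes 22.0 kcal/mol; computed: 21.7 kcal/mol; the gap, 0.3 kcal/mol, lies inside the margin.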